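A phenyl group, a furyl group and a methyl group sit on the reacting carbons of `c1ccc([C:9]#[N+:5][CH2-:3])cc1.C[C:6]#[C:2]c1ccco1>>C[C:6]1=[C:2](c2ccco2)[C:9](c2ccccc2)=[N:5][CH2:3]1`. The step drawn here, read from left to right, is a 1,3-dipolar cycloaddition of a nitrile ylide to an alkyne. In the ylide, C9 carries the phenyl group and is joined by a triple bond to N5, which bears the formal positive charge. N5 is bonded in turn to C3, a methylene carbon with two hydrogens and the formal negative charge. The chain C9, N5, C3 is the reacting part of this molecule, and its two ends are C9 and C3. The alkyne has a different group at each end: C2 bears the furyl group, attached through the ring carbon next to the furan oxygen, and C6 bears the methyl group. Two bonds form. Of the two ways in which the ends of the alkyne can pair with the ends of the ylide, the drawing shows one: C9-C2 joins the phenyl-bearing end of the ylide to the furyl-bearing end of the alkyne, and C3-C6 joins the methylene end to the methyl-bearing end. The C2-C6 bond, triple in the alkyne, is drawn double in the product. The carbon-nitrogen bond at C9, triple in the ylide, is likewise drawn double there, and the formal charges on N5 and C3 are gone. The product is a neutral five-membered ring containing one nitrogen, in which N5 links C3 and C9. Each barrier stands above the separated molecules; the level is B3LYP-D3(BJ)/def2-SVP throughout, and the kind of energy is electronic; the geometries are those optimised in the gas phase, and a solvent model enters by single-point energies on them. For this step the calculation gives a barrier of 5.4 kcal/mol in the gas phase and of 6.4 kcal/mol in a conductor-like polarizable continuum model of toluene; the shift with the change of medium is +1.0 kcal/mol. Looking at all 305 counted steps of this class, a median shift of +1.0 kcal/mol is found, and a span of +0.6 kcal/mol to +1.4 kcal/mol for eight of ten; this step, itself counted, lies within that span. Where a further step of this class comes in, add 1.0 kcal/mol to its barrier in the gas phase to estimate the one in the conductor-like model of toluene, the margin being 0.4 kcal/mol (so far does the span reach from its median); the margin is on the shift alone, not on how true the continuum model is. Put to this step, the rule gives 5.4 kcal/mol plus 1.0 kcal/mol, or 6.4 kcal/mol: to the tenth the barrier computed in the conductor-like model of toluene; without the 1.0 kcal/mol of the rule the gap is 1.0 kcal/mol.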